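`O(C(F)(F)F)c1cccc(c1)C(=O)N(C[CH:2]=[CH2:6])c1c(cc(c([c:3]1)Oc1c2c(ccc1)[nH]c(=O)[nH]2)Cl)Cl`

The question is how long the forming bond C2-C3 is at the transition state of the step `O(C(F)(F)F)c1cccc(c1)C(=O)N(C[CH:2]=[CH2:6])c1c(cc(c([c:3]1)Oc1c2c(ccc1)[nH]c(=O)[nH]2)Cl)Cl>>[nH]1c2c(cccc2Oc2c(Cl)cc(c3[c:3]2[C@H:2](CN3C(c2cccc(OC(F)(F)F)c2)=O)[CH2:6])Cl)[nH]c1=O`, and how high its barrier is.

C3 is the radical centre on the chlorinated ring. One ring neighbour of C3 bears the amide nitrogen and the other bears the aryloxy group, and two chlorine atoms sit elsewhere on that ring. The amide nitrogen also carries the allyl group, whose methylene joins C2, the inner alkene carbon, and C6 is the terminal alkene carbon. The amide carbonyl carries a second ring with the trifluoromethoxy group. One bond forms, C2-C3; C6-C2 drops to a single bond, and the radical centre stands on C6 in the product.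

What happens here is a closure of a five-membered ring by an aryl radical on an allyl group.

The forecaster reasoned that a very reactive aryl radical trading a pi bond for a stronger sigma bond should give a strongly exothermic step. Such a step should have an early transition state with a long forming bond. The constraint of the five-membered ring was expected to keep that bond from being longer. The forecaster expected a very fast closure, and it judged that lost rotational freedom in the allyl arm would add to the electronic barrier in free energy.

The alkene of the reactant shows C6-C2 at 1.33 Å at the start of the path. The optimised transition state has C2-C3 measuring 2.30 Å in the transition structure and C6-C2 measuring 1.35 Å in the transition structure. For the forming bond, the guess of 2.30 Å for C2-C3 is exactly the calculated value. The product has a C2-C3 distance of 1.52 Å at the product end of the path and C6-C2 measuring 1.48 Å in the path's last minimum.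

For the energies, the measure is gas-phase free energy (298 K, 1 atm, low modes treated after Grimme), from the minimum on the reactant side. A neural network potential named OrbMol v2 gave both energies and geometries. The calculation finds a barrier of 3.1 kcal/mol. On the height of this climb, the blind guess of 6.5 kcal/mol for the barrier lies 3.4 kcal/mol over the calculated value. The balance of the step is a reaction energy of -31.8 kcal/mol from one end of the path to the other. The path began from a single starting conformer. The potential was built to copy ωB97M-V in def2-TZVPD.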